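Start with what is drawn. The reactant `[H]/N=[C:5]1/[C:4](C)=[C:1](N)[CH:9]1C` is a ring of four carbons: C5, C4, C1 and C9. C5 carries a double bond to a nitrogen outside the ring. C4 carries a methyl group and is drawn with a double bond to C1, which bears an amino group. C9 is the one saturated ring carbon, with a hydrogen and a methyl group. The product `C[C:4](/[C:1](N)=[CH:9]/C)=[C:5]=N` is an open chain. To get there, C9-C5 breaks and the ring is gone. C9-C1 rises to a double bond, C1-C4 drops to a single bond, and C5-C4 rises to a double bond, so that C5 ends up doubly bonded on both sides, to C4 and to nitrogen.

What would one expect from the drawing alone? The forecaster reasoned that this is an electrocyclic opening of a four-membered ring through a single transition state with no intermediate. It expected bond breaking and the reshuffling of the double bonds to go hand in hand. For the height of the climb, the forecaster reasoned that the forming cumulated system at C5 should take up the electron density released as the ring bond stretches. It also thought that the amino group on C1 should help the delocalised array of carbons at the top. Against this the forecaster weighed the stiff rotating motion that the ring ends would have to make. The forecaster judged that the step should give off some energy without being strongly driven, so that the top should sit near the middle of the path.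

Now the conventions: energies are given in electronic energy at B3LYP-D3(BJ)/def2-SVP in the gas phase, unless something else is named, and a barrier is counted from the minimum at the reactant end of the path. Likewise, by bond order is meant the Wiberg bond order in the IAO basis, by charge the IAO charge.

The thing to watch along the path is the ring bond that has to go. Around the middle of the stretch, at 51% of the stretch of the path in which the bonds change the electronic energy at B3LYP-D3(BJ)/def2-SVP in the gas phase is 29.8 kcal/mol above the minimum at the reactant end of the path, with C9-C5 at 2.11 Å (bond order 0.52). Where does the top lie from here? By the calculation, the transition state lies at 58% of the stretch of the path in which the bonds change. The climb comes out in the calculation as a barrier of 30.4 kcal/mol in electronic energy above the minimum at the reactant end of the path at B3LYP-D3(BJ)/def2-SVP in the gas phase. With the same geometries, the second method gives a barrier of 34.3 kcal/mol in electronic energy above the minimum at the reactant end of the path at ωB97M-V/def2-TZVP//B3LYP-D3(BJ)/def2-SVP in the gas phase.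

Beyond the top, look again at the distance between the two former ring neighbours and at what is left of their bond: at 76% of the stretch of the path in which the bonds change the electronic energy at B3LYP-D3(BJ)/def2-SVP in the gas phase is 27.2 kcal/mol above the minimum at the reactant end of the path, with C9-C5 at 2.35 Å (bond order 0.22).

That leaves the three guesses. On the height, the blind forecast of 30.0 kcal/mol for the barrier in electronic energy above the minimum at the reactant end of the path at B3LYP-D3(BJ)/def2-SVP in the gas phase came out 0.4 kcal/mol too low, which counts as a hit. On where the top sits, the blind forecast that the transition state would be central holds: judged by how far the bond changes have come, the transition state is central. On the course of the path, the forecast that the path would run in one stage holds: along the path the bonds change in one stage.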